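`[CH3:6][C:8]([N:9]1[CH2:3][CH2:2][CH2:1][C@H:5]([c:4]2c3nc(n(c(=O)c3sc2)CC)NC(C)C)[CH2:7]1)=O`

Next to the moving ring stand two groups: an acetyl group on N9, joined through C8 and ending in the methyl carbon C6, and a thiophene fused to a pyrimidinone, joined to C5 through C4. A model answer starts from the drawing. The molecule is `[CH3:6][C:8]([N:9]1[CH2:3][CH2:2][CH2:1][C@H:5]([c:4]2c3nc(n(c(=O)c3sc2)CC)NC(C)C)[CH2:7]1)=O`. No bond forms or breaks: this is a piperidine ring moving out of its chair. The moving part is the ring itself, read in order as C5-C7-N9-C3-C2-C1, with C5 the only ring carbon bearing a substituent and N9 the only ring nitrogen. C4 on C5 is equatorial in the starting chair. Farther out, the pyrimidinone carries an ethyl group on one ring nitrogen, an isopropylamino group on the carbon beside it and a carbonyl oxygen, and these stand apart from the moving atoms. The source of geometries and energies is a neural network potential named OrbMol v2.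

The forecaster took cyclohexane as the baseline and noted that the acetyl group held N9 flat, leaving the torsions about N9-C3 and N9-C7 softer than those of an all-carbon ring. That softness led the forecaster to place the barrier a little below the all-carbon value and to penalise the twist-boat slightly less. The fused ring system on C5 was judged harmless at the start, sitting equatorial, clear of axial contacts and one atom removed from the amide plane. In the twist-boat it was expected to take a pseudo-equatorial position and to add only a little through gauche contacts with C1 and C7 and through restricted rotation about C4-C5. The acetyl group was expected to stay in plane with N9 with its carbonyl unmoved, and the ethyl and isopropylamino groups were treated as spectators. Attraction between the aromatic system and the ring was thought to favour neither form strongly, though the folded twist form might gain a little.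

The potential imitates ωB97M-V/def2-TZVPD. How does the ring move, and how high is the barrier? A chair stands at the start and a boat-like form at the end. Geometric readings trace that motion along the path. In the chair the total pucker of the ring is 0.56 Å, at the transition state 0.60 Å, in the boat-like form 0.74 Å. In the chair the angle sum at N9 is about 360°, at the saddle point 360°, in the boat-like form about 360°. The acetyl group on N9 gets its own reading. At the saddle point the twist about N9-C8 (zero when flat) comes to about 0°. Gas-phase electronic energy is meant, counted from the starting form. Climbing from the chair, the ring crosses a barrier of 7.1 kcal/mol. The path began from a single initial conformer. The forecast now meets its verdict on that climb. For the barrier the forecast stood at 10.5 kcal/mol, 3.4 kcal/mol too high. The end point comes next. Counted from the start, the final form is 4.5 kcal/mol higher. For end minus start the guess, 4.5 kcal/mol, equals what was computed. The boat-like form sits behind a barrier of 2.6 kcal/mol for the way back. The step ends before the opposite chair, which was left out.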